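`[CH2:1]=[CH2:8].C1CCC([C:4](=[O:6])[O:7][OH:3])C1>>[CH2:1]1[CH2:8][O:3]1.C1CCC([C:4]([OH:6])=[O:7])C1`

`[CH2:1]=[CH2:8].Fc1ccc([C:4](=[O:6])[O:7][OH:3])cc1>>[CH2:1]1[CH2:8][O:3]1.Fc1ccc([C:4]([OH:6])=[O:7])cc1`

As drawn, from left to right, either reaction is an epoxidation of an alkene by a peracid (the Prilezhaev reaction).

The cyclopentyl member and the 4-fluorophenyl member share the same alkene and the same working end of the peracid. The alkene is ethylene, with its two carbons labelled C1 and C8. In the peracid, the carbonyl carbon C4 holds the carbonyl oxygen O6 and the peroxide oxygen O7. O7 is bonded to O3, and O3 carries the hydrogen H3.

Both reactions form and break the same bonds. O3 passes to the alkene: C1-O3 and C8-O3 form, and O3-O7 breaks. H3 passes from O3 to the carbonyl oxygen: O3-H3 breaks and H3-O6 forms. C1-C8 drops to a single bond, C4-O6 drops to a single bond, and O7-C4 rises to a double bond.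

The one change is the group on C4. In the cyclopentyl member it is a saturated ring of five carbons; in the 4-fluorophenyl member it is a benzene ring with fluorine opposite the point of attachment. C4 keeps the same neighbours throughout, and this group stands directly beside the reacting oxygens O6 and O7, one atom away from each.

Each member gives the same epoxide, a ring of three atoms. Its ring atoms are C1, C8 and O3. The other product is a carboxylic acid that keeps its group on C4, with the former H3 now on O6 and with O7 as the carbonyl oxygen.

For either member a barrier is the height above the separated molecules; gaps of 1.0 kcal/mol or less are left uncalled; the barriers are told in electronic energy, all of them at B3LYP-D3(BJ)/def2-SVP; no structure is optimised anew in the solvent model: the geometries are the gas-phase ones. In the gas phase, the cyclopentyl member has a barrier of 16.0 kcal/mol and the 4-fluorophenyl member one of 14.9 kcal/mol; between the two lies a gap of 1.1 kcal/mol, the 4-fluorophenyl member being the lower. In a conductor-like polarizable continuum model of acetonitrile the barrier is 13.4 kcal/mol for the cyclopentyl member and 12.3 kcal/mol for the 4-fluorophenyl member; between the two lies a gap of 1.1 kcal/mol, the 4-fluorophenyl member being the lower. Going from the gas phase to the conductor-like model of acetonitrile, the barrier of the cyclopentyl member moves by -2.6 kcal/mol, that of the 4-fluorophenyl member by -2.6 kcal/mol; the gap, the 4-fluorophenyl member's barrier less the cyclopentyl member's, stays at -1.1 kcal/mol: no move, to the tenth. Taking the counted pairs of the class together, 539 pairs of 397 reactions, the same change of medium moves a barrier by 1.7 kcal/mol in the median and a pair's gap by 0.5 kcal/mol, sizes without sign; eight of ten gaps move by 1.3 kcal/mol or less; among the 380 pairs with a called gap in the gas phase the order is the same in the conductor-like model of acetonitrile for 320, the other way round for 3 and too close to call for 57; the count holds this pair too. If a further pair of this class is in question, the gap in the gas phase carries over to the conductor-like model of acetonitrile as it is, within 1.3 kcal/mol in eight cases of ten; a single barrier is another matter: its median move, 1.7 kcal/mol, is at least twice the gap's, 0.5 kcal/mol; these numbers are on the change of medium alone, not on how true the continuum model is. Here the gap moves by 0.0 kcal/mol and so lies within the 1.3 kcal/mol that eight of ten keep; the 4-fluorophenyl member has the lower barrier in the gas phase and in the conductor-like model of acetonitrile alike: the order holds.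

How often such an estimate holds was counted on some computed cases of the class; for further cases it may hold less often.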